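`CC(C)(C)[N+:7](=[CH2:5])[O-:4].C[Se][CH:1]=[CH2:2]`

The question is which bonds change in this step, between which labelled atoms, and what sits at the reacting atoms. N7 of `CC(C)(C)[N+:7](=[CH2:5])[O-:4]` carries a tert-butyl group and a formal positive charge, O4 on it carries a formal negative charge, and C5, double-bonded to N7, is a methylene end. C1 of `C[Se][CH:1]=[CH2:2]` carries a methylseleno group and one hydrogen, and C2, double-bonded to C1, is a methylene end. The product as drawn is `C[Se][C@@H:1]1[O:4][N:7](C(C)(C)C)[CH2:5][CH2:2]1`. As drawn, from left to right, this step is a 1,3-dipolar cycloaddition of a nitrone to an alkene. Two bonds form: C5-C2 joins the two methylene ends, and O4-C1 joins the oxygen to the carbon that bears selenium. C5-N7 drops to a single bond, and C2-C1 drops to a single bond. The five-membered ring of the product runs N7, O4, C1, C2, C5. The drawing of the product shows neither formal charge on N7 or O4. In that ring, C1 bears the hydrogen and the methylseleno group, and its configuration is drawn as defined. The structures are the gas-phase ones throughout, and a solvent model is laid on them in single-point calculations; each barrier stands above the separated molecules; all barriers rest on electronic energies from B3LYP-D3(BJ)/def2-SVP. In the gas phase this step's barrier is 5.4 kcal/mol; in a conductor-like polarizable continuum model of acetonitrile it is 8.6 kcal/mol: a change of +3.2 kcal/mol. Looking at all 489 counted steps of this class, the median of the shifts is +3.0 kcal/mol, and +1.6 kcal/mol to +4.4 kcal/mol is the span of eight in ten; this step, itself counted, lies within that span. For a further step that belongs to this class, the class's rule gives that step's barrier in the conductor-like model of acetonitrile as the one in the gas phase plus 3.0 kcal/mol, plus or minus 1.4 kcal/mol (so far does the span reach from its median); the margin takes up the spread of the shift: how near a continuum model comes to a real solvent is another matter. Taking this step as the case, 5.4 kcal/mol plus 3.0 kcal/mol is 8.4 kcal/mol; in the conductor-like model of acetonitrile the calculation finds 8.6 kcal/mol, so that 0.2 kcal/mol lies between the two, inside the margin; the barrier in the gas phase, left as it is, lies 3.2 kcal/mol from the value computed in the conductor-like model of acetonitrile.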